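As drawn, the groups on the reacting atoms stand in `N[C:4](=O)[C:5](=[O:8])/[C:7](O)=[CH:6]/N>>N[C:4](=O)[C@@H:6](N)[C:7](O)=[C:5]=[O:8]`. The class of this step gathers steps that start from one molecule, drawn from two public data sets and recomputed at one level, in each of which, as here, a carbon-carbon bond forms, a carbon-carbon bond breaks, a carbon-carbon single bond becomes a double bond and a carbon-carbon double bond becomes a single bond. For the class it counts which bonds change and which of them share an atom, nothing else in the molecule; no member has more than 10 non-hydrogen atoms.

The reactant is an open chain of four carbons. C4 is the carbon of a primary amide group, and it is joined to C5, a ketone carbon whose oxygen is O8, so the two carbonyl carbons stand side by side. C5 is joined in turn to C7, which bears a hydroxyl group and carries the double bond to C6. C6 ends the chain, bearing one hydrogen and a second amino group, so the hydroxyl group and this amino group stand at the two ends of the C7-C6 double bond. Between reactant and product, the amide carbon C4 changes partners: C5-C4 breaks and C4-C6 forms. C5-C7 rises to a double bond, and C7-C6 drops to a single bond. At the saddle point C4, C5, C7 and C6 make up a ring of four atoms, with O8 outside it. The product is a ketene: C5 now bears double bonds to C7 and O8, C7 bears the hydroxyl group, and C6 is a stereocentre holding its hydrogen, its amino group, C7 and the amide carbon C4.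

Both barriers count from the minimum at the reactant end of the path, at B3LYP-D3(BJ)/def2-SVP in the gas phase, with geometries and harmonic frequencies of that level; in this class one molecule passes through the saddle point. Zero-point energy is what a molecule's vibrations keep at absolute zero; a barrier takes in its change from starting point to saddle point. This step has an electronic barrier of 80.0 kcal/mol; with zero-point energy it stands at 77.3 kcal/mol: a correction of -2.7 kcal/mol. -2.6 kcal/mol is the median correction over 812 of the class's steps, and -3.5 kcal/mol to -1.4 kcal/mol holds four in five of them; the step told here lies inside that range. For a further step of the class: its electronic barrier less 2.6 kcal/mol, margin 1.2 kcal/mol: enough in at least four of five counted steps. Here: 77.4 kcal/mol with the median correction, 77.3 kcal/mol by the calculation: 0.1 kcal/mol apart, inside the margin.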